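Notes on the loss of carbon dioxide from a bridged lactone. The forecaster could see the structures, the list of bonds that change, the level and the medium. It could see nothing the calculation produced: no energy, no length, no bond order.

The reactant is `CC(=O)[C:2]1=[CH:7][C@@H:1]2[CH:10]=[C:4](C(F)(F)F)[C@H:3]1[C:5](=O)[O:6]2`. Its six-membered carbocycle runs C1, C7, C2, C3, C4, C10, with double bonds drawn at C2-C7 and C4-C10. C5 and O6 form a lactone bridge spanning C1 and C3. The acetyl group sits on C2 and the trifluoromethyl group on C4. Two bonds break, C1-O6 and C3-C5. C5 and O6 leave, with the carbonyl oxygen on C5, as carbon dioxide, `O=C=O`, and the six-membered ring remains as the benzene ring of `CC(=O)c1cccc(C(F)(F)F)c1`.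

The forecaster reasoned that the driving force would be large, with a new benzene ring and a very stable small molecule coming out of one step. A step that strongly downhill should have its transition state shifted toward the reactant. The forecaster concluded that the transition state would be early. Both breaking bonds were therefore expected to be stretched moderately at that point, short of being cleaved. The forecaster judged C1-O6 the weaker and more polar of the two and expected it to be the longer at the transition state. The forecaster argued that the acetyl group on C2 would delocalize the electron density developing at C3 and help C3-C5 keep pace, but the premise is mistaken: C2 is the middle carbon of the C3-C2-C7 allyl unit, so resonance cannot carry that density into the acetyl group. For the height of the climb, the forecaster reasoned that two bonds must break before the new ring pays anything back, and that this should cost energy. The forecaster expected the new ring and the departing carbon dioxide to bring that cost below what an ordinary hydrocarbon cycloreversion would need.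

Now the computed geometry, beginning with the carbon-carbon bond. The path sets out from C3-C5 measuring 1.55 Å at the reactant end of the path, and the saddle point has C3-C5 measuring 1.74 Å at the transition state. The forecast of 2.08 Å for C3-C5 came out 0.34 Å too long.

The carbon-oxygen bond is next: the calculation pairs C1-O6 measuring 1.46 Å at the reactant end of the path with C1-O6 measuring 1.92 Å at the transition state. The forecast of 2.15 Å for C1-O6 came out 0.23 Å too long.

For what comes next, the charges are IAO charges and the bond orders are of Wiberg's kind, in the IAO basis, at B3LYP-D3(BJ)/def2-SVP. The two breaking bonds stand at a bond order of 0.65 for C3-C5 at the transition state and a bond order of 0.45 for C1-O6. The two ring bonds drawn double carry a bond order of 1.67 for C4-C10 and a bond order of 1.63 for C2-C7. The ring bonds at C3 carry a bond order of 1.09 for C3-C4 and a bond order of 1.08 for C3-C2, and those at C1 carry a bond order of 1.16 for C10-C1 and a bond order of 1.18 for C1-C7. Within the departing unit the calculation has a bond order of 1.40 for O6-C5.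

C3-C5 has covered 28% of the way to its product bond order, and C1-O6 has covered 50% of the way to its product bond order. The two breaking bonds have made 39% of their change in bond order on average. At the transition state, C1-O6 is further along than C3-C5, and along the path C1-O6 changes before C3-C5. Along the path the bonds change in one stage, with a synchronicity of 0.73 at the transition state. The blind forecast that the transition state would be early holds: the saddle point is early.

Charges on the departing pair, each at both points of the path: the oxygen has -0.33 e on O6 at the reactant end of the path beside -0.39 e on O6 at the transition state, and the carbon has 0.52 e on C5 at the reactant end of the path beside 0.53 e on C5 at the transition state.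

Then the energies. Unless something else is named, an energy here is an electronic energy at ωB97M-V/def2-TZVP on geometries from B3LYP-D3(BJ)/def2-SVP in the gas phase, and a barrier is counted from the minimum at the reactant end of the path. The whole step comes with a reaction energy of -49.4 kcal/mol in electronic energy between the minima at the two ends of the path at ωB97M-V/def2-TZVP//B3LYP-D3(BJ)/def2-SVP in the gas phase. Getting to the saddle point takes a barrier in electronic energy above the minimum at the reactant end of the path at ωB97M-V/def2-TZVP//B3LYP-D3(BJ)/def2-SVP in the gas phase that comes to 20.0 kcal/mol. The blind forecast of 27.0 kcal/mol for the barrier in electronic energy above the minimum at the reactant end of the path at ωB97M-V/def2-TZVP//B3LYP-D3(BJ)/def2-SVP in the gas phase came out 7.0 kcal/mol too high.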